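Notes on this one, starting from the structures as drawn: `C/[N+:5]([CH2-:3])=[CH:8]\C.CO[CH:1]=[CH2:6]>>CO[C@H:1]1[CH2:3][N:5](C)[C@H:8](C)[CH2:6]1`.

Start at the nitrogen. N5 carries a methyl group and a formal plus charge, and it has two carbon neighbours that react. C8 is double-bonded to N5 and holds a methyl group and one hydrogen. C3 is a methylene carbon on the other side of N5, with a formal minus charge. In the alkene, C1 holds the methoxy group through its oxygen and is double-bonded to C6, a plain methylene end.

The labels pair these atoms up: C8 meets C6, and C3 meets C1. Two bonds form, C8-C6 and C3-C1. C8-N5 drops to a single bond, and so does C6-C1. The product as drawn is a ring of five atoms, four carbons and one nitrogen, with no formal charges left. It holds a methoxy group, a methyl group on a ring carbon and a methyl group on the nitrogen. In that ring C6 stands between the methoxy carbon and the methyl-bearing carbon, and C3 stands between the methoxy carbon and the nitrogen.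

The step drawn here, read from left to right, is a 1,3-dipolar cycloaddition of an azomethine ylide to an alkene. The transition state here is exo, with the methoxy group as reference. Unless something else is named, barriers are counted from the complex of the two partners and given in electronic energy, in the gas phase, at B3LYP-D3(BJ)/def2-SVP. Bond orders are Wiberg bond orders in the IAO basis and charges are IAO charges.

The atoms to watch are the two pairs, C8 with C6 and C3 with C1. 2% into the stretch of the path in which the bonds change, the electronic energy at B3LYP-D3(BJ)/def2-SVP in the gas phase stands at 0.7 kcal/mol above the complex of the two partners; C8-C6 is 2.71 Å long (bond order 0.10), C3-C1 is 2.79 Å long (0.10).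

Where does the transition state lie on that stretch? The transition state lies at 25% of the stretch of the path in which the bonds change.

How high is that point? The calculation gives a 1.7 kcal/mol barrier in electronic energy above the complex of the two partners at B3LYP-D3(BJ)/def2-SVP in the gas phase. Beside it stands a 2.8 kcal/mol barrier in electronic energy above the complex of the two partners at ωB97M-V/def2-TZVP//B3LYP-D3(BJ)/def2-SVP in the gas phase.

How far have the forming bonds moved at that point? At the transition state the two forming bonds stand, on average, at 20% of their change in bond order; under 40% counts as early and over 60% as late, so it is early; the per cent of the stretch measures something else, the place on the way. Along the path the bonds change in one stage.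

Now C8-C6 and C3-C1 again. 98% into the stretch of the path in which the bonds change, the electronic energy at B3LYP-D3(BJ)/def2-SVP in the gas phase stands at 49.8 kcal/mol below the complex of the two partners; C8-C6 is 1.65 Å long (bond order 0.94), C3-C1 is 1.74 Å long (0.89). The path goes on beyond the point at 98% of that stretch: the energy there is still 10.1 kcal/mol above the minimum at the product end of the path. The path as a whole carries a reaction energy that comes to -59.9 kcal/mol in electronic energy between the minima at the two ends of the path at B3LYP-D3(BJ)/def2-SVP in the gas phase. B3LYP-D3(BJ)/def2-SVP puts this step's reaction energy too high: on the same geometries ωB97M-V/def2-TZVP gives -68.0 kcal/mol.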